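Which bonds have to be made and broken in `C[C:3]#[C:5]C.CC(C)C[S:1][OH:9]>>CC(C)C[S@:1](/[C:5](C)=[CH:3]/C)=[O:9]`? Two bonds form, C3-H9 and C5-S1, and one breaks, O9-H9. The step drawn here, read from left to right, is a syn addition of a sulfenic acid to an alkyne over five centres, giving the vinyl sulfoxide. What do you see on the left? The alkyne `C[C:3]#[C:5]C` has one methyl group on C3 and one on C5, which makes its two triple-bonded carbons alike as drawn. The sulfenic acid `CC(C)C[S:1][OH:9]` has an isobutyl group joined to S1 through its methylene carbon, and S1 also carries O9, the oxygen that holds H9. And what is new on the right? In `C/[CH:3]=[C:5](\C)[S@:1](=[O:9])CC(C)C` you find C3-C5 drawn as a double bond, with C3 bearing the former H9 beside its methyl group and C5 bearing S1 beside its methyl group. S1 now has three groups around it, the isobutyl group, C5 and O9, and its bond to O9 is drawn double, with the sulfur drawn as a stereocentre.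

Counted from the separated molecules: electronic energies, gas phase, geometries from B3LYP-D3(BJ)/def2-SVP throughout. At M06-2X/def2-TZVP this step's barrier is 18.1 kcal/mol, at ωB97M-V/def2-TZVP 16.9 kcal/mol: a move by -1.2 kcal/mol. In its class the 338 steps computed alike have a median move of -0.6 kcal/mol; the middle eight tenths reach from -1.1 kcal/mol to -0.3 kcal/mol: this step lies under the lower end of that span. Take the barrier at M06-2X/def2-TZVP of a next step computed alike and add the median of its class; the barrier at ωB97M-V/def2-TZVP should lie within 0.5 kcal/mol of that: eight of ten or more of the counted steps lay inside. Left as it stands, this step's 18.1 kcal/mol at M06-2X/def2-TZVP lies 1.2 kcal/mol from its barrier at ωB97M-V/def2-TZVP; the sum with the median, 17.5 kcal/mol, is 0.6 kcal/mol off, outside the allowance. This step is itself among the 338 steps counted.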